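`COC[N:8]=[N+:2]=[N-:7].CS(=O)(=O)[C:1](C)=[CH2:4]>>COC[N:8]1[N:2]=[N:7][CH2:4][C@:1]1(C)S(C)(=O)=O`

`C[N:8]=[N+:2]=[N-:7].CS(=O)(=O)[C:1](C)=[CH2:4]>>CS(=O)(=O)[C@:1]1(C)[N:8](C)[N:2]=[N:7][CH2:4]1`

Taken from left to right as drawn, each of the two reactions is a 1,3-dipolar cycloaddition of an azide to an alkene.

One change between the two: N8 of the azide carries a methoxymethyl group in the methoxymethyl member and a methyl group in the methyl member. Left-hand side, each member: that azide, a chain of N8, N2 and N7 with a positive formal charge on N2 and a negative one on N7, plus one alkene, the same in both. Its C1 bears a methyl group and a methylsulfonyl group; C4 is the methylene end, double-bonded to C1. Right-hand side, each member: one neutral molecule with a five-membered ring of N8, N2, N7, C4 and C1. New in both reactions: N8-C1 and N7-C4, the two bonds that form. Nothing is cut apart as drawn. N8-N2 drops to a single bond. C1-C4 drops to a single bond. The formal charges are gone. Where the changed group sits: directly on N8 on both sides, an atom whose bonds change. On the left-hand side N8 is a chain end; on the right-hand side it is a ring atom bonded to C1 and N2, with the group's own atoms outside the ring.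

The level B3LYP-D3(BJ)/def2-SVP and electronic energy are common to the four reaction energies; a difference of 1.0 kcal/mol or less is too close to call; above that, the lower reaction energy is the more negative or less positive one; right-hand side less left-hand side, taken between the separate, relaxed molecules of the two sides: that is either member's reaction energy; structures are not part of the comparison: reactants and products are the gas-phase ones in both media. The methoxymethyl member's reaction energy in the gas phase amounts to -35.8 kcal/mol, the methyl member's to -34.2 kcal/mol; the difference comes to 1.6 kcal/mol, and the lower value belongs to the methoxymethyl member. In a conductor-like polarizable continuum model of acetonitrile the methoxymethyl member shows a reaction energy of -35.6 kcal/mol, the methyl member one of -33.4 kcal/mol; the two differ by 2.2 kcal/mol, with the methoxymethyl member the lower. The difference, the methyl member's reaction energy less the methoxymethyl member's, is what a formal exchange would cost or give: the methyl member's reaction forwards together with the methoxymethyl member's backwards. As the medium changes, the methoxymethyl member's reaction energy shifts by +0.2 kcal/mol, the methyl member's by +0.8 kcal/mol; the difference between the two changes by 0.6 kcal/mol, from +1.6 kcal/mol to +2.2 kcal/mol. From 758 reactions of this class 837 pairs were formed and counted: by size, reaction energies shift by 1.0 kcal/mol in the median and differences change by 0.5 kcal/mol; eight in ten differences change by no more than 1.3 kcal/mol; a lower member can be named in the gas phase in 574 pairs: in the conductor-like model of acetonitrile the same member is lower in 505, the other in 8, and the call is too close in 61; the pairs counted for the class include this pair. Given a further pair from this class, estimate the difference in the conductor-like model of acetonitrile by the one in the gas phase; eight times out of ten the two lie within 1.3 kcal/mol; the ranking is kept in 505 of 574 ranked pairs; a difference changes by 0.5 kcal/mol in the median, a reaction energy on its own shifts by 1.0 kcal/mol: at least twice as much; whether the continuum model is right in itself, these counts do not say. This pair's own difference changes by 0.6 kcal/mol between the two settings, within the rule's 1.3 kcal/mol; and the methoxymethyl member keeps the lower reaction energy from the gas phase to the conductor-like model of acetonitrile.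

How often such an estimate holds was counted on some computed cases of the class; for further cases it may hold less often.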